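How far along its path from reactant to product does the saddle point of this step lie, and where does that place the step among others of its class?

At the reactant end of the path, before any bond has started to change, stands the allylic sulfoxide `C=CC[S@@](=O)c1ccccc1OC`, and at the other end stands the sulfenate ester `C=CCOSc1ccccc1OC`. With its reacting atoms labelled, the step is `COc1ccccc1[S@@:4]([CH2:6][CH:3]=[CH2:9])=[O:8]>>COc1ccccc1[S:4][O:8][CH2:9][CH:3]=[CH2:6]`. The step drawn here, read from left to right, is a [2,3]-sigmatropic rearrangement of an allylic sulfoxide or selenoxide (the Mislow-Evans type).

In the reactant, the sulfur S4 carries three groups: the oxygen O8, drawn with a double bond, the aryl ring, and the allyl group, attached through its methylene carbon C6. From C6 the chain runs to the methine carbon C3, and C3 is joined by a double bond to the terminal methylene carbon C9. S4 is drawn as a stereocentre with a defined configuration. The aryl group is a benzene ring with a methoxy group on the carbon next to the one bonded to S4. The oxygen of that methoxy group is a separate atom from O8 and carries no label. The three carbons of the allyl chain otherwise bear hydrogen alone: two on C6, one on C3 and two on C9.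

One bond forms and one breaks. The new bond C9-O8 joins the oxygen to the terminal carbon of the alkene, and C6-S4 breaks, which detaches the allyl chain from the sulfur. In the same step, C3-C6 rises to a double bond, C9-C3 drops to a single bond, and S4-O8 drops to a single bond. In the product, S4 is bonded by single bonds to the aryl ring and to O8, O8 is bonded to C9, C9 is bonded to C3, and C3 is joined to C6 by a double bond. C6 is now the terminal methylene carbon of the alkene, and the sulfur is drawn with no stereocentre. The aryl ring and its methoxy group take part in none of these bond changes. At the saddle point, the reacting atoms S4, C6, C3, C9 and O8 form a ring of five atoms.

Counted from the minimum at the reactant end of the path, the energies are electronic, at B3LYP-D3(BJ)/def2-SVP in the gas phase; how far a bond has come is measured by the share made of its change in Wiberg bond order from end to end of the path. 12.4 kcal/mol is the barrier, -7.9 kcal/mol the reaction energy. The saddle point in numbers: C9-O8 2.08 Å (bond order 0.36) and C6-S4 2.50 Å (bond order 0.32). On the mean the two forming and breaking bonds have come 49% of their way at the saddle point; the 43 steps of its class computed alike show a median of 45%, eight of ten between 39% and 48%: this step lies at the upper edge of that span, within a point of its end. These steps split at their median reaction energy, -10.6 kcal/mol: the more downhill half has its saddle points at a median of 42%, the other half at 47%: in this class the bonds have come less far at the saddle points of the more downhill steps; this step is of the less downhill half. Its class beside two others computed alike, in the order of their median reaction energies; each gives that median and the median of how far the bonds have come at the saddle points: a 1,3-dipolar cycloaddition of an azomethine ylide to an alkene, 258 steps: -43.0 kcal/mol, 27%; this step's class, 43 steps: -10.6 kcal/mol, 45%; a 1,3-shift of a silyl group from nitrogen to oxygen, 75 steps: +4.7 kcal/mol, 50%. Within 6 points of the median of this step's class: there lie eight of ten or more of its steps, and so much a next step of the class has to allow for; less far the more downhill that next step is. Oxidised sulfur needs a larger basis than def2-SVP. On the same geometries the more reliable ωB97M-V/def2-TZVP gives this step a barrier of 24.5 kcal/mol and a reaction energy of +1.5 kcal/mol. At ωB97M-V/def2-TZVP the median reaction energy for this step's class would be about -2 kcal/mol in place of -10.6 kcal/mol. At ωB97M-V/def2-TZVP the median reaction energy for the 1,3-dipolar cycloaddition of an azomethine ylide to an alkene would be about -52 kcal/mol in place of -43.0 kcal/mol. In solution an allylic sulfoxide is as a rule more stable than its sulfenate, so that rearrangement usually runs slightly uphill.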